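`CCC(=O)[C:2]1=[CH:9][O:4][C:6]1(C)C`

What happens to the opening of this ring when the propanoyl group on C2 is replaced by a tert-butoxy group?

Start with the single change between the two structures: the group on C2, and nothing else. The propanoyl member is `CCC(=O)[C:2]1=[CH:9][O:4][C:6]1(C)C` and the tert-butoxy member is `CC(C)(C)O[C:2]1=[CH:9][O:4][C:6]1(C)C`. Each molecule holds a four-membered ring. Walk round it with the labels: C2 carries a double bond to C9, C9 is joined to O4, O4 to C6, and C6 back to C2. C6 also bears two methyl groups.

Now draw the step for the propanoyl member, `CCC(=O)[C:2]1=[CH:9][O:4][C:6]1(C)C>>CCC(=O)[C:2]([CH:9]=[O:4])=[C:6](C)C`, and read the bonds off it. O4-C6 breaks, and that opens the ring. O4-C9 rises to a double bond, C2-C6 rises to a double bond, and C9-C2 drops to a single bond. The tert-butoxy member is drawn with the same changes. The varied group therefore stands next to the breaking bond: C2 is joined to C6, one end of O4-C6.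

Some things are open. How high is the barrier for each member? What does each transition state look like around O4-C6? And where does each step end?

A word on the energies first: the level is ωB97M-V/def2-TZVP//B3LYP-D3(BJ)/def2-SVP in the gas phase, the energies are given in electronic energy and a barrier is counted from the reactant at its lowest located minimum, unless something else is named. On exchanging the two groups, the calculation finds that from the propanoyl member to the tert-butoxy member the barrier in electronic energy above the reactant at its lowest located minimum at ωB97M-V/def2-TZVP//B3LYP-D3(BJ)/def2-SVP in the gas phase goes up by 6.9 kcal/mol, from 23.5 kcal/mol to 30.4 kcal/mol.

Now look at each transition state. The bond to ask about is O4-C6, the one drawn as breaking. One convention comes in here: bond orders are Wiberg bond orders in the IAO basis, at B3LYP-D3(BJ)/def2-SVP. Start with the distance at the transition state: O4-C6 at the transition state of the propanoyl member, 2.13 Å, is longer than that bond at the transition state of the tert-butoxy member, 2.06 Å. How far has this bond come on its way to the product? The share of its change in bond order that O4-C6 has made at the transition state of the propanoyl member, 63%, is larger than that at the transition state of the tert-butoxy member, 52%. Placing each transition state along the path, the transition state of the propanoyl member is late, and the transition state of the tert-butoxy member is central.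

Then the other end of the step. Where does each member finish relative to its reactant? The reaction energy in electronic energy between the reactant and the product, each at its lowest located minimum at ωB97M-V/def2-TZVP//B3LYP-D3(BJ)/def2-SVP in the gas phase for the tert-butoxy member, -21.9 kcal/mol, is lower than that for the propanoyl member, -12.9 kcal/mol.

Does the O4-C6 distance at the transition state go along with the barrier here?

In this pair the lower barrier in electronic energy above the reactant at its lowest located minimum at ωB97M-V/def2-TZVP//B3LYP-D3(BJ)/def2-SVP in the gas phase goes with the longer O4-C6 distance at the transition state.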